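At the reactant end of the path, before any bond has started to change, the two molecules are those on the left of this scheme: `C/[N:2]=[N+:9](\C)[N-:5]C(=O)C(F)(F)F.FC(F)(F)[C:8]#[CH:6]>>C[N:2]1[N:9](C)[N:5](C(=O)C(F)(F)F)[C:8](C(F)(F)F)=[CH:6]1`. The step drawn here, read from left to right, is a 1,3-dipolar cycloaddition of an azimine to an alkyne.

The azimine is an open chain of three nitrogen atoms: N2, N9 and N5. N2 stands at one end of the chain, carries a methyl group and is drawn with a double bond to N9. N9 is the central atom; it carries a second methyl group and the formal positive charge. N5 stands at the other end, is drawn with a single bond to N9 and holds the formal negative charge. N5 also bears a trifluoroacetyl group, which places a carbonyl carbon directly next to this reacting atom, with the trifluoromethyl part of the group one carbon further out.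

The alkyne has a triple bond between C6 and C8. C6 is the terminal carbon and bears one hydrogen. C8 is the internal carbon and bears a trifluoromethyl group.

Two new bonds form in this step, one at each end of the nitrogen chain: N2-C6 forms on one side and N5-C8 forms on the other. Neither molecule loses an atom, and no bond breaks outright. N2-N9 drops to a single bond. C6-C8, triple in the alkyne, is drawn as a double bond in the product. The formal charges on N9 and N5 are absent from the product as drawn.

The product is a five-membered ring of three nitrogen and two carbon atoms, running N2, N9, N5, C8, C6 and back to N2. Every substituent stays on its atom: N2 and N9 each keep a methyl group, N5 keeps the trifluoroacetyl group, C8 keeps the trifluoromethyl group and C6 keeps its hydrogen. The two fluorinated groups therefore stand on neighbouring ring atoms, N5 and C8, while the methyl-bearing N2 is bonded to the hydrogen-bearing C6. At the saddle point, the reacting atoms form a ring of five atoms.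

How far a bond has come means the share that it has made of its change in Wiberg bond order between the path's two ends; energies are electronic, at B3LYP-D3(BJ)/def2-SVP, in the gas phase, counted from the complex of the two partners. 11.9 kcal/mol is the barrier, -60.6 kcal/mol the reaction energy. The saddle point in numbers: N2-C6 2.12 Å (bond order 0.35) and N5-C8 2.19 Å (bond order 0.28). 29%: so far, on the mean, the two forming bonds have come at the saddle point; over 158 steps of the class, computed alike, the median is 30%, and the middle eight tenths run from 28% to 32%: this step lies at the lower edge of that span, within a point of its end. Cut in two at their median reaction energy, -51.5 kcal/mol, these steps stand so: the more downhill half has its saddle points at a median of 29%, the other half at 30%: within a point of each other: in this class the two halves do not part; this step is of the more downhill half. From class to class: of the 87 classes computed alike, the third whose median reaction energies are the most downhill (-107.9 kcal/mol to -31.5 kcal/mol) has its classes' saddle points at a median of 27%, the middle third 39%, the third at the uphill end (-9.5 kcal/mol to +39.7 kcal/mol) 51%; this step's class, at -51.5 kcal/mol, is of the first third; for related steps textbooks know this direction, the more downhill the earlier the saddle point, as the Hammond postulate. Eight of ten or more of the steps of this step's class keep within 2 points of its median; allow for as much on a next step of the class.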